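`Cl[C:5]1=[C:4](C2CCC2)[CH2:6][C:3](=[O:1])[CH2:2]1`

Let us read the drawing before anything else. C3 is the carbonyl carbon, double-bonded to O1, and a methylene group stands on each side of it, C2 on one and C6 on the other. The ketone is a ring of five atoms. Going round it you meet C3, C2, C5, C4 and C6. C5 carries the chlorine, C4 carries the cyclobutyl group, and C5 and C4 share the ring's double bond. Notice that the two methylene groups have different neighbours: C2 is joined to the chlorine-bearing C5, C6 to the cyclobutyl-bearing C4. Here is the reaction as drawn: `Cl[C:5]1=[C:4](C2CCC2)[CH2:6][C:3](=[O:1])[CH2:2]1>>[O+:1]#[C-:3].Cl[C:5](=[CH2:2])[C:4](C1CCC1)=[CH2:6]`. The step drawn here, read from left to right, is a cheletropic loss of carbon monoxide from a cyclic ketone to a diene.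

What must change? Compare the two sides and you can list it yourself. Two bonds break, C2-C3 and C6-C3, and that takes C3 and O1 out of the ring as carbon monoxide. The other ring atoms stand as an open chain, C2, C5, C4, C6. In that chain C2-C5 rises to a double bond, C4-C6 rises to a double bond, and C5-C4 drops to a single bond. C3-O1 is drawn double on the left and triple on the right. The chlorine stays on C5 and the cyclobutyl group stays on C4. That group keeps its ring of four carbons.

So what is open? Do the two bonds to C3 go one after the other, or do they change together? Does the difference between C2 and C6 show up in them? Where on the path does the transition state lie? And how high is it?

Two conventions are needed before we walk the path. What follows is electronic energy at B3LYP-D3(BJ)/def2-SVP in the gas phase wherever nothing else is named, with each barrier counted from the minimum at the reactant end of the path. For the bonds, the bond orders are of Wiberg's kind, in the IAO basis and the charges are IAO charges.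

Keep your eye on C2-C3 and C6-C3, the two bonds at the carbonyl carbon, and on the energy at each stop. At 1% of the stretch of the path in which the bonds change the electronic energy at B3LYP-D3(BJ)/def2-SVP in the gas phase is 18.8 kcal/mol above the minimum at the reactant end of the path, with C2-C3 at 1.59 Å (bond order 0.90), C6-C3 at 1.59 Å (0.91).

Where does the transition state lie? The transition state lies at 51% of the stretch of the path in which the bonds change, and judged by how far the bond changes have come, the transition state is central.

How do the two bonds to C3 compare, given their different neighbours? C2-C3 is half changed at 46% of the stretch of the path in which the bonds change, and C6-C3 is half changed at 46% of that stretch. C6-C3 and C2-C3 are about equally far along at the transition state, and along the path C6-C3 and C2-C3 change together. And how many stages does the path have? The path runs in one stage.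

Now look at the top of the climb, and check the two bonds there along with the energy. At 51% of the stretch of the path in which the bonds change the electronic energy at B3LYP-D3(BJ)/def2-SVP in the gas phase is 54.5 kcal/mol above the minimum at the reactant end of the path, with C2-C3 at 2.11 Å (bond order 0.41), C6-C3 at 2.11 Å (0.41). At 51% of that stretch the path is not yet at its end: the energy there lies 25.4 kcal/mol above the minimum at the product end of the path. The step as drawn has a reaction energy in electronic energy between the minima at the two ends of the path at B3LYP-D3(BJ)/def2-SVP in the gas phase that comes to 29.1 kcal/mol.

So how high is the transition state? For this step the calculation gives a barrier of 54.5 kcal/mol in electronic energy above the minimum at the reactant end of the path at B3LYP-D3(BJ)/def2-SVP in the gas phase. Beside it stands a barrier of 56.8 kcal/mol in electronic energy above the minimum at the reactant end of the path at ωB97M-V/def2-TZVP//B3LYP-D3(BJ)/def2-SVP in the gas phase. With the geometries unchanged, a better level, ωB97M-V/def2-TZVP, gives this step a reaction energy of +24.6 kcal/mol.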